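The bonds to be made and the bonds already present between the reacting atoms are named by the atom labels of `C[N-:4][N+:8]#[C:7]c1ccc([N+](=O)[O-])cc1.Br[C:6]#[CH:9]>>C[n:4]1[n:8][c:7](-c2ccc([N+](=O)[O-])cc2)[cH:9][c:6]1Br`. As drawn, from left to right, this step is a 1,3-dipolar cycloaddition of a nitrile imine to an alkyne.

The nitrile imine is an open chain of three heavy atoms, N4, N8 and C7. N4 carries a methyl group and the formal negative charge. N8 carries the formal positive charge and has no substituent; it is joined to N4 by a single bond and to C7 by a triple bond. C7 carries a benzene ring, and that ring bears a nitro group para to C7. The partner is bromoacetylene, an alkyne of two carbon atoms joined by the triple bond C9-C6. C6 carries the bromine atom and C9 carries the hydrogen atom.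

Two bonds form, and each joins one end of the nitrile imine to one end of the alkyne. C7-C9 is a new carbon-carbon bond, between the carbon that bears the aryl ring and the carbon that bears hydrogen. N4-C6 is a new carbon-nitrogen bond, between the nitrogen that bears the methyl group and the carbon that bears bromine. In the calculation, the reacting atoms N4, N8, C7, C9 and C6 form a ring of five atoms at the saddle point.

The product holds a new five-membered ring, closed by C7-C9 and N4-C6. C7-N8 and C9-C6, triple bonds as drawn in the reactants, are ring bonds in it. N4 bears the methyl group, C7 the aryl ring, C9 its hydrogen and C6 the bromine, and the formal charges on N4 and N8 are gone. The benzene ring and its nitro group stand outside the bonds that change.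

Both barriers count from the separated molecules, at B3LYP-D3(BJ)/def2-SVP, with geometries and harmonic frequencies of that level, as ideal gases at 298.15 K and 1 atm each; in this class two molecules meet at the saddle point. A Gibbs free energy of activation adds to the electronic barrier the changes in zero-point energy, thermal enthalpy and, times minus the temperature, entropy. A correction of +11.9 kcal/mol leads from 3.9 kcal/mol in electronic energy to 15.8 kcal/mol in free energy. Two molecules become one unit at the saddle point, so free motion turns into vibration: the entropy term alone comes to +11.8 kcal/mol. Four in five of 108 counted reactions of the class show a correction from +11.3 kcal/mol to +13.9 kcal/mol, median +12.3 kcal/mol; here it lies inside that range. A margin of 1.6 kcal/mol around the electronic barrier plus 12.3 kcal/mol took in at least four in five of these reactions: keep it for a further reaction. Here: 16.2 kcal/mol by the sum, 15.8 kcal/mol by the calculation: 0.4 kcal/mol apart, inside the margin.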